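How high is the barrier of the step `CO[C@@H:6]1[C:4](=O)[CH:9]=[C:7]1C(F)F>>CO/[CH:6]=[C:7](/C(F)F)[CH:9]=[C:4]=O`, and how much does that number differ from one level of theory to another?

No new bond is drawn, and one bond has to break: C4-C6. C4-C9 rises to a double bond, C7-C6 rises to a double bond, and C9-C7 drops to a single bond. The reactant has a ring of four atoms, C4, C6, C7 and C9. C6 carries the methoxy group, C4 the carbonyl oxygen and C7 the difluoromethyl group. Loss of C4-C6 opens this ring, so the product is an open chain. The step drawn here, read from left to right, is an electrocyclic ring opening of a cyclobutenone to a vinylketene.

The calculation located the saddle point and the minima on both sides at B3LYP-D3(BJ)/def2-SVP, in the gas phase. Every other level below is a single point on those structures. Two questions are open. How high does the saddle point stand at each level, and how far does each barrier lie from the one at the level of the geometry?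

Unless something else is named, an energy here is an electronic energy at B3LYP-D3(BJ)/def2-SVP in the gas phase, and a barrier is counted from the reactant at its lowest located minimum. The path from the reactant to the saddle point carries a 34.8 kcal/mol barrier in electronic energy above the reactant at its lowest located minimum at B3LYP-D3(BJ)/def2-SVP in the gas phase. The first single point in the series gives a 35.2 kcal/mol barrier in electronic energy above the reactant at its lowest located minimum at B3LYP/def2-SVP//B3LYP-D3(BJ)/def2-SVP in the gas phase. A different basis set brings a 34.8 kcal/mol barrier in electronic energy above the reactant at its lowest located minimum at B3LYP-D3(BJ)/6-31G(d)//B3LYP-D3(BJ)/def2-SVP in the gas phase. A second functional enters the series with a 38.3 kcal/mol barrier in electronic energy above the reactant at its lowest located minimum at M06-2X/6-31G(d)//B3LYP-D3(BJ)/def2-SVP in the gas phase. Another basis set for it brings a 37.6 kcal/mol barrier in electronic energy above the reactant at its lowest located minimum at M06-2X/6-311+G(d,p)//B3LYP-D3(BJ)/def2-SVP in the gas phase. A third functional ends the series with a 38.0 kcal/mol barrier in electronic energy above the reactant at its lowest located minimum at ωB97M-V/def2-TZVP//B3LYP-D3(BJ)/def2-SVP in the gas phase.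

Now the two ends of the step, the reactant `CO[C@@H]1C(=O)C=C1C(F)F` and the product `CO/C=C(\C=C=O)C(F)F`. The level of the geometry assigns the step a -11.6 kcal/mol reaction energy in electronic energy between the separate, relaxed molecules of the two sides at B3LYP-D3(BJ)/def2-SVP in the gas phase. The first single point assigns it a -11.5 kcal/mol reaction energy in electronic energy between the separate, relaxed molecules of the two sides at B3LYP/def2-SVP//B3LYP-D3(BJ)/def2-SVP in the gas phase. Next comes a -9.4 kcal/mol reaction energy in electronic energy between the separate, relaxed molecules of the two sides at B3LYP-D3(BJ)/6-31G(d)//B3LYP-D3(BJ)/def2-SVP in the gas phase. The second functional contributes a -8.2 kcal/mol reaction energy in electronic energy between the separate, relaxed molecules of the two sides at M06-2X/6-31G(d)//B3LYP-D3(BJ)/def2-SVP in the gas phase. With its other basis set there is a -9.8 kcal/mol reaction energy in electronic energy between the separate, relaxed molecules of the two sides at M06-2X/6-311+G(d,p)//B3LYP-D3(BJ)/def2-SVP in the gas phase. The third functional contributes a -7.9 kcal/mol reaction energy in electronic energy between the separate, relaxed molecules of the two sides at ωB97M-V/def2-TZVP//B3LYP-D3(BJ)/def2-SVP in the gas phase.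

That leaves the shifts of the barrier, level by level in the same order. For the first single point, in electronic energy in the gas phase, the change from B3LYP-D3(BJ)/def2-SVP to B3LYP/def2-SVP//B3LYP-D3(BJ)/def2-SVP moves the barrier, counted from the reactant at its lowest located minimum, by 0.5 kcal/mol, which counts as about the same. With the different basis set, in electronic energy in the gas phase, the change from B3LYP-D3(BJ)/def2-SVP to B3LYP-D3(BJ)/6-31G(d)//B3LYP-D3(BJ)/def2-SVP moves the barrier, counted from the reactant at its lowest located minimum, by 0.1 kcal/mol, which counts as about the same. Turning to the second functional, in electronic energy in the gas phase, the change from B3LYP-D3(BJ)/def2-SVP to M06-2X/6-31G(d)//B3LYP-D3(BJ)/def2-SVP raises the barrier, counted from the reactant at its lowest located minimum, by 3.6 kcal/mol. With its other basis set, in electronic energy in the gas phase, the change from B3LYP-D3(BJ)/def2-SVP to M06-2X/6-311+G(d,p)//B3LYP-D3(BJ)/def2-SVP raises the barrier, counted from the reactant at its lowest located minimum, by 2.8 kcal/mol. For the third functional, in electronic energy in the gas phase, the change from B3LYP-D3(BJ)/def2-SVP to ωB97M-V/def2-TZVP//B3LYP-D3(BJ)/def2-SVP raises the barrier, counted from the reactant at its lowest located minimum, by 3.2 kcal/mol.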